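Which bonds change in the step from `O=[C:8]=[CH:2]Cl` and `COC(OC)[CH:6]=[O:7]` to `COC(OC)[C@@H:6]1[C@H:2](Cl)[C:8](=O)[O:7]1`, and how high is its barrier?

Start with the groups on the reacting atoms. In the ketene, C8 is the central carbon of the cumulated unit: it holds a doubly bonded oxygen on one side and C2, also by a double bond, on the other. C2 bears one chlorine and one hydrogen, and both of these stay on it in the product as drawn. In the aldehyde, C6 bears one hydrogen and is doubly bonded to O7, which carries no other substituent. Next to C6 stands a carbon with two methoxy groups and one hydrogen, and this acetal carbon takes no part in the bond changes. Neither reactant holds a formal charge.

Now the product. It holds a four-membered ring of three carbons and one oxygen with a carbonyl group in it, so it is a lactone. Every atom of both reactants reappears in it, and nothing leaves. Read round that ring, C8 is joined to O7, O7 to C6, C6 to C2 and C2 back to C8. So two new bonds form in the same step: C2-C6 joins the chlorine-bearing carbon to the aldehyde carbon, and C8-O7 joins the aldehyde oxygen to the central ketene carbon. C2-C8 drops to a single bond, and C6-O7 drops to a single bond. The doubly bonded oxygen on C8 stays as the carbonyl oxygen of the lactone. C6 ends with four different substituents: hydrogen, O7, C2 and the acetal carbon. C2 also ends with four: hydrogen, chlorine, C6 and C8. The product as drawn therefore has two stereocentres.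

The second part of the question concerns the barrier of this step.

No structure was relaxed in a solvent: each number there rests on single points at the gas-phase geometries and is set against the gas phase; energies are electronic, at B3LYP-D3(BJ)/def2-SVP, the barrier counted from the complex of the two partners; 0.5 kcal/mol or less counts as about the same.

The calculation gives a barrier of 22.2 kcal/mol in the gas phase.

With the conductor-like model, acetonitrile lowers the barrier by 0.9 kcal/mol; toluene lowers it by 0.4 kcal/mol: the second counts as about the same as in the gas phase.

With SMD, acetonitrile lowers the barrier by 1.4 kcal/mol; toluene lowers it by 0.8 kcal/mol.

Which of the two continuum models is used, the conductor-like one or SMD, moves the barrier by no more than 0.5 kcal/mol for either solvent.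

By charge is meant the IAO charge.

The labelled atoms as drawn are C2, the chlorine-bearing carbon of the ketene, C8, its central carbon, C6, the aldehyde carbon, and O7, the aldehyde oxygen: at them C2-C6 and C8-O7 form, while C2-C8 and C6-O7 each drop to a single bond.

The labelled atoms bear about as much charge, whatever its sign, at the transition state as at the reactant end of the path.

Of every 100 steps computed alike whose labelled atoms bear about as much charge, signs aside, at the transition state, acetonitrile in the conductor-like model lowers the barrier in 55, leaves it about the same in 33 and raises it in 12: this step is one of the 55 with the lower barrier; in SMD acetonitrile lowers this step's barrier.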